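Question: how high is the barrier, and what does the transition state look like, when the two molecules in `C/[CH:8]=[O+:3]\[CH2-:1].C[C:6]#[C:9]Br>>C[C@H:8]1[O:3][CH2:1][C:9](Br)=[C:6]1C` join to give `CC1=C(Br)CO[C@@H]1C`?

On seeing the structures, the forecaster thought of a three-atom dipole adding across a triple bond. It reasoned that the filled orbital of the dipole should lie high, and that donation from it into the empty orbital of the alkyne would be the main interaction. The forecaster argued that the bromine on C9 should bring that empty orbital down somewhat. The forecaster expected a large energy gain from trading a weak pi bond and a dipole for two strong sigma bonds. From these points the forecaster inferred that the barrier above the complex should not be a demanding one. For the geometry, the forecaster judged C1 to be the readier donor, being the unsubstituted terminus, and it thought that bromine would make C9 the more receptive end of the alkyne. The contact C1-C9 was therefore expected to be the closer of the two. The forecaster pictured C8 and C6, each with a methyl group, as approaching more reluctantly, so that C8-C6 should be the more distant contact. With such a barrier and such an energy gain, the forecaster concluded that the transition state should be early, with the dipole and the alkyne still close to their starting shapes.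

Now the calculation. To fix the names, partner A is `[CH2-:1]/[O+:3]=[CH:8]\C`, which bears C1, O3 and C8, and partner B is `C[C:6]#[C:9]Br`, which bears C6 and C9. As drawn, C8-C6 forms and C1-C9 forms, and the product holds a five-membered ring with one oxygen atom.

The geometry of the saddle point comes first. The optimised structure has C8-C6 measuring 2.73 Å at the transition state. The forecast of 2.45 Å for C8-C6 came out 0.28 Å too short. The other contact appears as C1-C9 measuring 2.65 Å. For this second distance, the forecast of 2.25 Å for C1-C9 came out 0.40 Å too short. The saddle point carries a single imaginary frequency of 223i cm-1, and within that mode C1-C9 makes up 67% of the stretching of the two forming bonds in the imaginary mode.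

How far have the bonds come at this point? For what follows, the charges are IAO charges and the bond orders are of Wiberg's kind, in the IAO basis, at B3LYP-D3(BJ)/def2-SVP. Between the two partners, the bond order of C8-C6 at the transition state, 0.11, and that of C1-C9, 0.13, are about the same. Inside the alkyne the calculation finds a C6-C9 bond order of 2.64 at the transition state, and in the dipole a C8-O3 bond order of 1.25. On average the two forming bonds stand at 12% of their change in bond order. As for electron flow between the fragments, partner A has given up 0.09 e of charge at the transition state. On the position of the saddle point along the path: the blind forecast that the transition state would be early holds: the transition state is early.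

The energies remain, and here what follows is electronic energy at ωB97M-V/def2-TZVP on geometries from B3LYP-D3(BJ)/def2-SVP in the gas phase wherever nothing else is named, with each barrier counted from the complex of the two partners. Between the ends of the path lies a reaction energy in electronic energy between the minima at the two ends of the path at ωB97M-V/def2-TZVP//B3LYP-D3(BJ)/def2-SVP in the gas phase that comes to -114.5 kcal/mol. Splitting the climb from the separated molecules into its parts, the 2.3 kcal/mol of electronic energy to distort partner A, the 4.8 kcal/mol of electronic energy to distort partner B and the electronic interaction energy of -8.9 kcal/mol between them add up to the barrier of -1.8 kcal/mol in electronic energy above the separated molecules at B3LYP-D3(BJ)/def2-SVP in the gas phase. From the complex, the computed path has a barrier in electronic energy above the complex of the two partners at ωB97M-V/def2-TZVP//B3LYP-D3(BJ)/def2-SVP in the gas phase that comes to 2.8 kcal/mol. The blind forecast of 9.0 kcal/mol for the barrier in electronic energy above the complex of the two partners at ωB97M-V/def2-TZVP//B3LYP-D3(BJ)/def2-SVP in the gas phase came out 6.2 kcal/mol too high.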